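Start with the drawing, `Cl[C:1]([CH:3]=[C:10]=[O:2])=[O:5].C[C:7](c1ccccc1F)=[O:6]>>C[C@@:7]1(c2ccccc2F)[O:5][C:1](Cl)=[CH:3][C:10](=[O:2])[O:6]1`, and read off what sits on the reacting atoms. C1 carries a chlorine and the doubly bonded oxygen O5, and a single bond joins it to C3. C3 is double-bonded to C10, the ketene carbon, which bears O2. On the other molecule, C7 carries a methyl group and a phenyl ring with fluorine in the ortho position, and it is double-bonded to O6.

What has to change? Two new bonds appear, O5-C7 and C10-O6. C1-C3 rises to a double bond. C3-C10 drops to a single bond, O5-C1 drops to a single bond, and C7-O6 drops to a single bond. The product is a six-membered ring with two ring oxygens.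

As drawn, from left to right, this step is a [4+2] cycloaddition of an alpha-oxoketene with a carbonyl compound to a 1,3-dioxin-4-one.

How high should the barrier be? The forecaster reasoned that the chlorine on C1 would make the ketene more electrophilic and would ease the attack of O6 at C10. The forecaster expected the aryl group on C7 to make O6 a weaker nucleophile than in a simple dialkyl ketone. The forecaster concluded that the barrier should lie somewhat above that of a small aliphatic ketone.

And the energy of the whole step? The forecaster reasoned that two pi bonds would be traded for two carbon-oxygen sigma bonds. It expected a clearly downhill step, tempered by the lost conjugation of the aryl ketone.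

Now to the calculation, and first to what you are counting. Barriers are counted from the separated molecules; unless something else is named they are given in electronic energy, in the gas phase, at ωB97M-V/def2-TZVP//B3LYP-D3(BJ)/def2-SVP. The calculation gives a 4.6 kcal/mol barrier in electronic energy above the separated molecules at ωB97M-V/def2-TZVP//B3LYP-D3(BJ)/def2-SVP in the gas phase. The blind forecast of 16.0 kcal/mol for the barrier in electronic energy above the separated molecules at ωB97M-V/def2-TZVP//B3LYP-D3(BJ)/def2-SVP in the gas phase lies 11.4 kcal/mol over the calculated value.

What else can you quote for this same saddle point? Next comes a 6.2 kcal/mol barrier in electronic energy with zero-point energy above the separated molecules at ωB97M-V/def2-TZVP//B3LYP-D3(BJ)/def2-SVP in the gas phase. Enthalpy brings a 5.7 kcal/mol barrier in enthalpy above the separated molecules at ωB97M-V/def2-TZVP//B3LYP-D3(BJ)/def2-SVP in the gas phase.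

Now the quantity you will hear most often. The free energy of activation is the gap in free energy between the saddle point and the starting molecules, at a chosen temperature and standard state.

The harmonic treatment yields a 19.9 kcal/mol barrier in free energy (harmonic, 1 atm) above the separated molecules at ωB97M-V/def2-TZVP//B3LYP-D3(BJ)/def2-SVP in the gas phase. Treating the low modes after Grimme yields a 20.6 kcal/mol barrier in free energy (low modes after Grimme, 1 atm) above the separated molecules at ωB97M-V/def2-TZVP//B3LYP-D3(BJ)/def2-SVP in the gas phase. Change the standard state and the harmonic figure becomes an 18.0 kcal/mol barrier in free energy (harmonic, 1 M) above the separated molecules at ωB97M-V/def2-TZVP//B3LYP-D3(BJ)/def2-SVP in the gas phase. The low-mode figure becomes an 18.7 kcal/mol barrier in free energy (low modes after Grimme, 1 M) above the separated molecules at ωB97M-V/def2-TZVP//B3LYP-D3(BJ)/def2-SVP in the gas phase.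

Where does the step lead? The path closes on a -8.4 kcal/mol reaction energy in electronic energy between the minima at the two ends of the path at B3LYP-D3(BJ)/def2-SVP in the gas phase. Its companion figure is a -12.1 kcal/mol reaction energy in electronic energy between the minima at the two ends of the path at ωB97M-V/def2-TZVP//B3LYP-D3(BJ)/def2-SVP in the gas phase. The separate molecules show a -18.1 kcal/mol reaction energy in electronic energy between the separate, relaxed molecules of the two sides at ωB97M-V/def2-TZVP//B3LYP-D3(BJ)/def2-SVP in the gas phase. The blind forecast of -20.0 kcal/mol for the reaction energy in electronic energy between the separate, relaxed molecules of the two sides at ωB97M-V/def2-TZVP//B3LYP-D3(BJ)/def2-SVP in the gas phase lies 1.9 kcal/mol under the calculated value and counts as a hit.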